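What sits on the reacting atoms? In the nitrone `C=CC[N+:8](=[CH2:3])[O-:2]` the central nitrogen N8 bears an allyl group and a formal positive charge. Its neighbour O2 bears a formal negative charge and nothing else. Its other neighbour C3 is a bare methylene end with two hydrogens. The second molecule, cyclopropene, `[CH:7]1=[CH:5]C1`, is a three-membered carbon ring. Its reacting atoms C5 and C7 are joined by the double bond, each carries one hydrogen, and the third ring atom is a methylene group.

Which bonds must change? C3 and O2, the two ends of the nitrone, have to meet C5 and C7. C3-C5 is one new bond and O2-C7 is the other. C5-C7 drops to a single bond and remains in the three-membered ring, and C3-N8 drops to a single bond. The atoms O2, N8, C3, C5 and C7 then make up a five-membered ring fused to the three-membered one, in `C=CCN1C[C@@H]2C[C@@H]2O1`. The whole change is `C=CC[N+:8](=[CH2:3])[O-:2].C1[CH:5]=[CH:7]1>>C=CC[N:8]1[CH2:3][C@@H:5]2C[C@@H:7]2[O:2]1`.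

Where is the fork, then? Both paths make the same two bonds and reach the same drawn product. They go by two names, endo and exo, and each transition state holds a ring of five reacting atoms.

What could tell them apart? The forecaster pictured the endo arrangement with the ring methylene of the cyclopropene back over the nitrone, toward the nitrogen with the allyl group. It reasoned that the methylene would meet repulsion there as the nitrogen pyramidalized. The forecaster pictured the exo arrangement with that methylene turned away and the allyl group left clear. It judged that attractive contacts in the endo arrangement would be weak. The forecaster expected that the exo transition state would lie lower. It reasoned that a small nitrone and a one-carbon bridge would limit the gap between the paths.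

Barriers are counted from the separated molecules; unless something else is named they are given in electronic energy, in the gas phase, at ωB97M-V/def2-TZVP//B3LYP-D3(BJ)/def2-SVP. On the ordering of the two barriers, the blind forecast that the exo path would have the lower barrier holds: the barrier in electronic energy above the separated molecules at ωB97M-V/def2-TZVP//B3LYP-D3(BJ)/def2-SVP in the gas phase on the exo path, 4.6 kcal/mol, is lower than that on the endo path, 6.3 kcal/mol. The blind forecast of 1.5 kcal/mol for the gap by which the exo path would lie below the other, both barriers taken in electronic energy above the separated molecules at ωB97M-V/def2-TZVP//B3LYP-D3(BJ)/def2-SVP in the gas phase, came out 0.2 kcal/mol too small, which counts as a hit.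

What do the two paths come to, side by side? The exo path is favoured over the endo path, of the paths computed, and the barrier in electronic energy above the separated molecules at ωB97M-V/def2-TZVP//B3LYP-D3(BJ)/def2-SVP in the gas phase of the endo path lies 1.7 kcal/mol above that of the exo path.

How do the two transition states compare inside? By bond order is meant the Wiberg bond order in the IAO basis, by charge the IAO charge, at B3LYP-D3(BJ)/def2-SVP. For the place on the path, the transition state is early in both paths. Of the two new bonds, C3-C5 and O2-C7 are about equally far along at the endo transition state, and C3-C5 and O2-C7 are about equally far along at the exo transition state. Set beside each other, the two paths are about the same in the share of its change in bond order that C3-C5 has made, the share of its change in bond order that O2-C7 has made, the charge on C3, the charge on O2, the charge on C5 and the charge on C7, all at the transition state.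

And the two products? The drawn structure is the same on both paths, and the reaction energy in electronic energy between the separate, relaxed molecules of the two sides at ωB97M-V/def2-TZVP//B3LYP-D3(BJ)/def2-SVP in the gas phase on the exo path, -59.8 kcal/mol, and that on the endo path, -59.8 kcal/mol, are about the same.

A final comparison concerns the level behind the barriers: the barrier in electronic energy above the separated molecules at B3LYP-D3(BJ)/def2-SVP in the gas phase on the exo path, 0.1 kcal/mol, is lower than that on the endo path, 1.8 kcal/mol.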